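`C=[C:6](C)[O:5][CH2:1][NH2:2]`

To make C6-N2 and to break C6-O5 and C1-N2: that is your task in `C=[C:6](C)[O:5][CH2:1][NH2:2]>>[O:5]=[CH2:1].C=[C:6](C)[NH2:2]`. A carbon-nitrogen bond forms, a carbon-nitrogen bond breaks, a carbon-oxygen bond breaks and a carbon-oxygen single bond becomes a double bond: this pattern the step shares with the other members of its class, steps that start from one molecule, all from two public data sets, all recomputed alike. The sorting looks at the changing bonds and at which of them share an atom, at nothing beyond in the molecule; the members hold up to 10 non-hydrogen atoms. What are you looking at in the reactant? It is a single neutral molecule, an enol ether with an aminomethyl group on its oxygen, and it has six non-hydrogen atoms, four of which react. Start at C6: this carbon carries a methyl group, a double bond to a terminal methylene end, and O5. O5 is the bridge to C1, a methylene carbon, and C1 bears N2, the nitrogen of a primary amino group. Where does N2 have to go? Onto C6, at the other end of that chain. At the saddle point the reacting atoms C6, O5, C1 and N2 form a ring of four atoms. And what do you get from it? Two neutral molecules. C1-O5 rises to a double bond, which gives formaldehyde, with C1 bearing O5 and two hydrogens. The other product is an enamine, in which C6 bears N2 in the place of O5.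

On geometries from B3LYP-D3(BJ)/def2-SVP throughout: electronic energies in the gas phase, with barriers from the minimum at the reactant end of the path. This step's barrier reads 59.5 kcal/mol at B3LYP-D3(BJ)/def2-SVP and 58.3 kcal/mol at ωB97M-V/def2-TZVP, a move by -1.2 kcal/mol. Eight of ten of the 128 steps of its class computed alike show a move between -1.4 kcal/mol and +4.9 kcal/mol, with a median of +1.0 kcal/mol: this step lies inside that span. Here the allowance outweighs the class's median move, +1.0 kcal/mol; what carries over to a next step computed alike is the barrier at B3LYP-D3(BJ)/def2-SVP plus the class's median, with an allowance of 3.9 kcal/mol, as an estimate of the barrier at ωB97M-V/def2-TZVP: the sum lay that near in eight of ten or more of the steps counted. If nothing is added, this step's barrier at B3LYP-D3(BJ)/def2-SVP is 1.2 kcal/mol off the one at ωB97M-V/def2-TZVP; the sum with the median, 60.5 kcal/mol, is 2.2 kcal/mol off, within the allowance; on this step the median added makes the miss larger, not smaller. The 128 steps counted include this step.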